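`c1cc2c(cc1)ccc(C(=O)Nc1ccc(NS(=O)([CH:1]=[CH2:8])=O)cc1)c2.F[C:7](F)F`

The bonds at stake are C8-C7 and C8-C1, in the reaction `c1cc2c(cc1)ccc(C(=O)Nc1ccc(NS(=O)([CH:1]=[CH2:8])=O)cc1)c2.F[C:7](F)F>>c1c(ccc(NC(=O)c2ccc3c(cccc3)c2)c1)NS(=O)(=O)[CH:1][CH2:8][C:7](F)(F)F`. C8-C7 forms between C8, the methylene carbon of the substrate, and C7, the radical carbon of the trifluoromethyl radical. C8-C1 falls to a single bond, and no bond breaks as drawn. In the product the unpaired electron stands on C1. As drawn, the step is an attack of a carbon radical on the unsubstituted end of an alkene that bears a sulfonyl group. C1 carries the sulfonyl group, whose sulfur is also bonded to a nitrogen on a para-substituted benzene ring; the opposite ring position bears an amide nitrogen, and the amide carbonyl is joined to a naphthalene ring system. C8 carries two hydrogens, and C7 carries three fluorine atoms. How close do C7 and C8 come at the transition state, and how much has C8-C1 stretched there? The calculation finds C8-C7 of length 2.38 Å at the transition state and C8-C1 measuring 1.34 Å at the saddle point. Beside these stands the double bond of the substrate, with C8-C1 of length 1.32 Å in the path's first minimum. On the other side of the arrow stand the two single bonds, with C8-C7 measuring 1.52 Å at the product end of the path and C8-C1 measuring 1.48 Å at the product end. What is the barrier, and where does the step finish in energy? OrbMol v2 (a neural network potential) yielded coordinates and energies. For the energies, gas-phase free energy (298 K, 1 atm, low modes after Grimme) is meant, counted from the partners' complex. The addition of C7 to C8 faces a barrier of 3.1 kcal/mol. The calculation closes the step with a -34.6 kcal/mol reaction energy, between the minima at either end. Just one starting conformer and arrangement of the partners was followed. The potential approximates ωB97M-V in def2-TZVPD.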